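The bonds to make and break come straight off the drawing: `C[C:1]1=[CH:8]C[CH:9]=[CH:2]1.CC(=O)OC[CH:3]=[O:6]>>CC(=O)OC[C@H:3]1[C@@H:8]2C[C@@H:9]([CH:2]=[C:1]2C)[O:6]1`. Two bonds form, C8-C3 and C9-O6. C3-O6 drops to a single bond, C8-C1 and C2-C9 each drop to a single bond, and C1-C2 rises to a double bond. One partner is a five-membered carbon ring with a methyl group on C1 and a methylene carbon between C8 and C9. The other is an aldehyde whose carbon, C3, carries the acetoxymethyl group. The aldehyde carbon C3 ends up on C8, next to the methyl-bearing C1, and the aldehyde oxygen O6 ends up on C9. The methylene carbon stays in place as a one-carbon bridge between C8 and C9 in the product.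

The step drawn here, read from left to right, is a hetero-Diels-Alder reaction of a diene with a heterodienophile.

At the saddle point the reacting atoms form a ring of six atoms, endo with the acetoxymethyl group as the reference. The saddle point and the minima on both sides were optimised at B3LYP-D3(BJ)/def2-SVP, and PBE0-D3(BJ)/def2-SVP and ωB97X-D/def2-SVP are single points on those structures. A barrier handed to a synthetic chemist is always a barrier at some level. How far does the number differ when the level changes? Which way does each of the other two levels take it? How high is the barrier at each one? And what energy does each give for the step from one side to the other?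

The setting, unless another is named: electronic energy, B3LYP-D3(BJ)/def2-SVP, the gas phase, with a barrier measured from the separated molecules.

The shifts come ahead of the barriers themselves. Taking the levels by name, in electronic energy in the gas phase, the change from B3LYP-D3(BJ)/def2-SVP to PBE0-D3(BJ)/def2-SVP//B3LYP-D3(BJ)/def2-SVP lowers the barrier, counted from the separated molecules, by 2.6 kcal/mol. For the remaining level, in electronic energy in the gas phase, the change from B3LYP-D3(BJ)/def2-SVP to ωB97X-D/def2-SVP//B3LYP-D3(BJ)/def2-SVP raises the barrier, counted from the separated molecules, by 2.5 kcal/mol.

Now for the heights of the barrier. Keeping the structures of the saddle point and of the minima on both sides as B3LYP-D3(BJ)/def2-SVP gave them, the barrier in electronic energy above the separated molecules in the gas phase is 12.3 kcal/mol at B3LYP-D3(BJ)/def2-SVP, 9.7 kcal/mol at PBE0-D3(BJ)/def2-SVP and 14.8 kcal/mol at ωB97X-D/def2-SVP.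

The other thing a chemist asks of a step is the energy between starting materials and product. For the level that gave the structures, the calculation has a reaction energy of -13.4 kcal/mol in electronic energy between the separate, relaxed molecules of the two sides at B3LYP-D3(BJ)/def2-SVP in the gas phase. Next comes a reaction energy of -21.5 kcal/mol in electronic energy between the separate, relaxed molecules of the two sides at PBE0-D3(BJ)/def2-SVP//B3LYP-D3(BJ)/def2-SVP in the gas phase. The third figure is a reaction energy of -18.1 kcal/mol in electronic energy between the separate, relaxed molecules of the two sides at ωB97X-D/def2-SVP//B3LYP-D3(BJ)/def2-SVP in the gas phase.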